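`CO[c:8]1o[cH:7][cH:1][cH:5]1.C1CC1[CH:4]=[O:2]>>CO[C@:8]12O[C@H:7]([CH:1]=[CH:5]1)[C@@H:4](C1CC1)[O:2]2`

`Br[c:8]1o[cH:7][cH:1][cH:5]1.C1CC1[CH:4]=[O:2]>>Br[C@@:8]12O[C@@H:7]([CH:1]=[CH:5]1)[C@H:4](C1CC1)[O:2]2`

Taken from left to right as drawn, the one reaction is a hetero-Diels-Alder reaction of a diene with a heterodienophile and so is the other.

One swap separates the two drawings: the methoxy member has a methoxy group on C8, and the bromo member has a bromine atom there. Left-hand side, for both members: a furan ring carrying that group on C8, plus cyclopropanecarbaldehyde, with C4 as its carbonyl carbon and O2 as its carbonyl oxygen. In the furan ring, the ring oxygen links C8 to C7, and C5 and C1 complete the ring. Right-hand side, for each member: one bridged bicyclic product, with the cyclopropyl ring on C4. Two bonds are new there. C7-C4 forms and C8-O2 forms, which closes a six-membered ring of C8, C5, C1, C7, C4 and O2. What is gone are the double bonds of C4-O2, C7-C1 and C5-C8: each drops to a single bond. C1-C5 rises to a double bond. Note to self on the changed group: it is bonded directly to C8 on both sides, so it is on an atom whose bonds change. On the left, C8 is a doubly bonded ring carbon; on the right, C8 is a saturated carbon bearing the group, the ring oxygen, C5 and O2.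

A difference of 1.0 kcal/mol or less is too close to call; above that, the lower reaction energy is the more negative or less positive one; a reaction energy is, for both members, the difference between the separate, relaxed molecules of the two sides, left-hand side subtracted from right-hand side; the reaction energies compared are electronic ones, for the gas phase; the four numbers rest on the structures optimised at B3LYP-D3(BJ)/def2-SVP.

For the reaction energy at B3LYP-D3(BJ)/def2-SVP the calculation returns 1.7 kcal/mol for the methoxy member and 7.1 kcal/mol for the bromo member; the methoxy member's reaction energy is the lower of the two, by 5.4 kcal/mol.

At B3LYP-D3(BJ)/def2-TZVP, 6.3 kcal/mol is computed as the reaction energy of the methoxy member, 11.7 kcal/mol as that of the bromo member; the two differ by 5.4 kcal/mol, with the methoxy member the lower.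

Subtracting the methoxy member's reaction energy from the bromo member's gives the energy of a formal exchange: the bromo member's reaction forwards, the methoxy member's backwards.

The step from B3LYP-D3(BJ)/def2-SVP to B3LYP-D3(BJ)/def2-TZVP changes the reaction energy of the methoxy member by +4.6 kcal/mol and that of the bromo member by +4.6 kcal/mol: the difference stays at +5.4 kcal/mol, the same to the tenth.

In this class, where 527 pairs of 530 reactions are counted, a reaction energy shifts by 6.7 kcal/mol in the median, a difference by 0.4 kcal/mol (sizes only); eight in ten differences change by 1.0 kcal/mol at most; of 381 pairs with a lower member at B3LYP-D3(BJ)/def2-SVP, that member is still the lower at B3LYP-D3(BJ)/def2-TZVP in 360, the other one in 2, and the call is too close in 19; this pair was itself counted.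

If the pair is a new one of this class, the difference at B3LYP-D3(BJ)/def2-TZVP can be put equal to the one at B3LYP-D3(BJ)/def2-SVP, a rule that is off by 1.0 kcal/mol or less eight times out of ten; of the 381 ranked pairs the ranking survives in 360; the 0.4 kcal/mol of a difference compares with 6.7 kcal/mol for a reaction energy on its own: at least double; agreement between the two settings is counted; the accuracy of either level is a separate matter.

The rule holds exactly here: the difference is the same to the tenth at both settings; the methoxy member stays the lower member, at B3LYP-D3(BJ)/def2-SVP and at B3LYP-D3(BJ)/def2-TZVP.

How often such an estimate holds was counted on some computed cases of the class; for further cases it may hold less often.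

The reaction energies are better taken from ωB97M-V/def2-TZVP, which on the same geometries gives -3.5 kcal/mol for the methoxy member and +2.2 kcal/mol for the bromo member. In electronic energy the step for the methoxy member is therefore downhill, not uphill.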